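Which hydrogen does the oxygen of `C[S@@:5](=[O:10])[C:9](C)([CH3:2])[CH2:3]c1ccco1` take when the sulfur leaves carbon, a methyl hydrogen or a methylene hydrogen?

Start with what the two paths share. Both begin from this one molecule. In it, S5 carries O10, a methyl group and C9. C9 in turn carries two methyl groups and a methylene group joined to the furan ring. On each path the drawing shows one bond forming and two breaking. C9-S5 breaks, O10 takes up a hydrogen, and the sulfur fragment leaves as `CSO`.

The paths part at the hydrogen. The methyl hydrogen path is drawn as `C[S@@:5](=[O:10])[C:9](C)(Cc1ccco1)[CH3:2]>>C[S:5][OH:10].C[C:9](Cc1ccco1)=[CH2:2]`. Here H2-C2 breaks and H2-O10 forms. C2-C9 rises to a double bond, and S5-O10 drops to a single bond. The alkene on this side is `C=C(C)Cc1ccco1`.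

The methylene hydrogen path is drawn as `C[S@@:5](=[O:10])[C:9](C)(C)[CH2:3]c1ccco1>>C[S:5][OH:10].C[C:9](C)=[CH:3]c1ccco1`. Here H3-C3 breaks and H3-O10 forms. C3-C9 rises to a double bond, and S5-O10 drops to a single bond. The alkene on this side is `CC(C)=Cc1ccco1`, with the double bond on the carbon that carries the furan ring.

That leaves two open questions. How high is the barrier on each path, measured from the same starting structure? And in what do the two transition states differ?

Before we go on, a word on terms: by bond order is meant the Wiberg bond order in the IAO basis, by charge the IAO charge, at B3LYP-D3(BJ)/def2-SVP. And for the energies, what follows is electronic energy at ωB97M-V/def2-TZVP on geometries from B3LYP-D3(BJ)/def2-SVP in the gas phase, with each barrier counted from the reactant at its lowest located minimum, wherever nothing else is named.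

Follow the methyl hydrogen path to its transition state. How far have the two bonds to H2 come? H2-C2 and H2-O10 are about equally far along at the transition state of the methyl hydrogen path.

Now take the methylene hydrogen path. How do the bonds to H3 stand, and where is C9-S5 in relation to them? At the transition state of the methylene hydrogen path, H3-C3 and H3-O10 are about equally far along, and C9-S5 and H3-O10 are about equally far along at the transition state of the methylene hydrogen path. And where does each saddle point lie along its path? The transition state is central in both paths.

Now for the barriers themselves: from the methylene hydrogen path to the methyl hydrogen path the barrier in electronic energy above the reactant at its lowest located minimum at ωB97M-V/def2-TZVP//B3LYP-D3(BJ)/def2-SVP in the gas phase goes up by 3.6 kcal/mol, from 32.9 kcal/mol to 36.5 kcal/mol. The methylene hydrogen path is favoured over the methyl hydrogen path, of the paths computed. Beside these stands another pair of barriers: the barrier in electronic energy above the reactant at its lowest located minimum at B3LYP-D3(BJ)/def2-SVP in the gas phase on the methylene hydrogen path, 20.3 kcal/mol, is lower than that on the methyl hydrogen path, 24.6 kcal/mol. What about the two product sides? The reaction energy in electronic energy between the separate, relaxed molecules of the two sides at ωB97M-V/def2-TZVP//B3LYP-D3(BJ)/def2-SVP in the gas phase on the methylene hydrogen path, 16.6 kcal/mol, is lower than that on the methyl hydrogen path, 19.5 kcal/mol.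

Next, which features of the two transition states can we set aside? The two paths are about the same in the mean share of their change in bond order that the three forming and breaking bonds have made, the charge on C9, the charge on O10 and the synchronicity, all at the transition state.

What remains to compare is the charge on the atoms around the moving hydrogen. On the carbons that give up the hydrogen, the transition states show a charge of -0.43 e on C2 at the transition state of the methyl hydrogen path and a charge of -0.31 e on C3 at the transition state of the methylene hydrogen path. Turning to the sulfur, the charge on S5 at the transition state of the methyl hydrogen path, 0.58 e, is more negative than that at the transition state of the methylene hydrogen path, 0.63 e.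

Does the charge on S5 at the transition state go along with the barrier here?

In this pair the lower barrier in electronic energy above the reactant at its lowest located minimum at ωB97M-V/def2-TZVP//B3LYP-D3(BJ)/def2-SVP in the gas phase goes with the more positive charge on S5 at the transition state.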